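How high is the barrier for this step, and where along the path does its transition state sit?

The forecaster could see the structures, the bonds that change, the level and the medium; it could see no number of the calculation. Let us read the structures in the same way. The step as drawn is `[CH2:6]=[CH:9][CH:8]=[CH2:7].C/[N:4]=[CH:5]/C1CCC1>>C[N:4]1[CH2:7][CH:8]=[CH:9][CH2:6][C@H:5]1C1CCC1`. As drawn, from left to right, this step is a hetero-Diels-Alder reaction of a diene with a heterodienophile. Partner A is `[CH2:6]=[CH:9][CH:8]=[CH2:7]`, which bears C6, C7, C8 and C9, and partner B is `C/[N:4]=[CH:5]/C1CCC1`, which bears N4 and C5.

C6 and C7 are the two ends of the four-carbon chain in partner A, and N4 and C5 are the two atoms of the double bond in partner B. Partner B bears a methyl group on N4 and a cyclobutyl group on C5. Two bonds form, C6-C5 and C7-N4, and the product holds a ring of six atoms. In the same step C5-N4 drops to a single bond, C6-C9 and C8-C7 drop to single bonds, and C9-C8 rises to a double bond.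

The forecaster reasoned that neither alkyl group on partner B would draw electron density out of the carbon-nitrogen double bond. The forecaster judged that the unsubstituted diene would be neither especially electron rich nor poor. It expected a barrier comparable to or above that of a parent hydrocarbon cycloaddition. The forecaster argued that two molecules becoming one would add a large entropic penalty to the free energy.

The two forming bonds were expected to be unequal. The forecaster reasoned that C5 would be the more electrophilic end of the double bond, so C6-C5 should be the more advanced bond. Nitrogen should lag behind, and C7-N4 should stay the longer of the two. The forecaster pictured both bonds still distant from their final lengths. It concluded that the transition state would be central.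

Now turn to the calculation. The level is ωB97M-V/def2-TZVP//B3LYP-D3(BJ)/def2-SVP in the gas phase, the energies are given in free energy (harmonic, 1 atm) and a barrier is counted from the separated molecules, unless something else is named.

Begin with the electronic energy, where the 21.6 kcal/mol of electronic energy to distort partner A, the 7.2 kcal/mol of electronic energy to distort partner B and the electronic interaction energy of -10.8 kcal/mol between them add up to the barrier of 18.0 kcal/mol in electronic energy above the separated molecules at B3LYP-D3(BJ)/def2-SVP in the gas phase. Of those two costs, the electronic distortion energy of partner A at B3LYP-D3(BJ)/def2-SVP in the gas phase, 21.6 kcal/mol, is larger than that of partner B, 7.2 kcal/mol. The question you asked concerns the free energy, and for that quantity the calculation arrives at a barrier of 38.4 kcal/mol in free energy (harmonic, 1 atm) above the separated molecules at ωB97M-V/def2-TZVP//B3LYP-D3(BJ)/def2-SVP in the gas phase. The blind forecast of 37.0 kcal/mol for the barrier in free energy (harmonic, 1 atm) above the separated molecules at ωB97M-V/def2-TZVP//B3LYP-D3(BJ)/def2-SVP in the gas phase lies 1.4 kcal/mol under the calculated value and counts as a hit. The step as a whole comes with a -13.2 kcal/mol reaction energy in free energy (harmonic, 1 atm) between the separate, relaxed molecules of the two sides at ωB97M-V/def2-TZVP//B3LYP-D3(BJ)/def2-SVP in the gas phase.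

Next comes the geometry of the saddle point, one forming bond at a time. Take C6-C5, with C6-C5 at 2.50 Å at the transition state and, for comparison, C6-C5 at 1.54 Å at the product end of the path. The blind forecast of 2.15 Å for C6-C5 at the transition state is 0.35 Å shorter than the calculated value. Then take C7-N4, with C7-N4 at 1.90 Å and, for comparison, C7-N4 at 1.46 Å at the product end of the path. The blind forecast of 2.45 Å for C7-N4 at the transition state is 0.55 Å longer than the calculated value.

The motion across the saddle point can be looked at as well. The optimised structure has a single imaginary frequency of 513i cm-1. Inside that mode, of the stretching of the two forming bonds in the imaginary mode, C6-C5 makes up 18%, and of the stretching of the two forming bonds in the imaginary mode, C7-N4 makes up 82%.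

A second gauge helps here, and by bond order is meant the Wiberg bond order in the IAO basis, by charge the IAO charge, at B3LYP-D3(BJ)/def2-SVP. The forming bonds stand at a C6-C5 bond order of 0.25 at the transition state and a C7-N4 bond order of 0.50. Set against the whole change from one end of the step to the other, C6-C5 has made 26% of its change in bond order, and C7-N4 has made 50% of its change in bond order. C7-N4 is further along than C6-C5 at the transition state. The blind forecast that C6-C5 would be the more advanced bond, and C7-N4 the longer, does not hold. The step has a synchronicity of 0.68 at the transition state.

The bonds inside each partner carry numbers of their own. At the saddle point partner A shows a C6-C9 bond order of 1.58 at the transition state, a C9-C8 bond order of 1.36 and a C8-C7 bond order of 1.38. Partner B has a C5-N4 bond order of 1.56. Charge has moved between the two molecules by this point: partner A has taken up 0.06 e of charge at the transition state, and partner B has given up 0.06 e of charge at the transition state.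

Now follow the whole path from end to end. Along the path the bonds change in one stage, and along the path C7-N4 changes before C6-C5. That leaves your second question, on the place of the saddle point along the path. On average the two forming bonds stand at 38% of their change in bond order at the transition state. The blind forecast that the transition state would be central does not hold: this is an early transition state.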